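`[CoH:5]<-1(<-[C-]#[O+])(<-[CH2:2]=[CH:4]1CNc1nc(c(C(=O)c2cccc([N+](=O)[O-])c2)s1)N)(<-[P:3](c1ccccc1)(C)C)<-[C-]#[O+]`

Our organic partner is an aminothiazole: its ring carries a free amino group, a meta-nitrobenzoyl group and a secondary amine whose allyl group ends in the alkene C2-C4, and that alkene sits on Co5. We put the whole step on the board: `[CoH:5]<-1(<-[C-]#[O+])(<-[CH2:2]=[CH:4]1CNc1nc(c(C(=O)c2cccc([N+](=O)[O-])c2)s1)N)(<-[P:3](c1ccccc1)(C)C)<-[C-]#[O+]>>[Co:5]([C@@H:4]([CH3:2])CNc1sc(c(N)n1)C(c1cc([N+](=O)[O-])ccc1)=O)(<-[C-]#[O+])(<-[C-]#[O+])<-[P:3](c1ccccc1)(C)C`. An arrow in the drawing shows a ligand atom that lends electrons to the metal, and neighbouring carbons with arrows are held side-on as one unit. As drawn, the step is an insertion of an alkene into a cobalt-hydrogen bond that gives the branched alkyl. In the end drawing C4 carries Co5, and C2 has become a methyl group. We read the metal first. In the starting complex Co5 bears dimethylphenylphosphine and two carbon monoxide ligands, and H5 and the alkene complete the set. The geometries and energies were obtained with OrbMol v2 (a neural network potential); OrbMol v2 approximates ωB97M-V/def2-TZVPD, and a small network taught at that level on similar steps corrected both geometries and energies. Now we follow the atoms in motion. C2-H5 forms, and Co5-H5 and Co5-C2 pass into an agostic contact. The drawing omits it, but at the end H5 and C2 are still held by Co5, an agostic contact. At the start P3 stands beside H5 on Co5, and at the end it still stands beside H5.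

What does the board leave open? How does the alkene lie against the bond from Co5 to H5? The alkene starts turned across the bond from Co5 to H5 and has not fully lined up at the saddle point. Which spin state do we assign? All three points were calculated as singlets. Do we have other ligand arrangements, or other groups of the molecule in play? Forms with the ligands rearranged were not computed, and no other reactive group of the molecule was tried.

Now we take the shape point by point, beginning with the hydrogen on its way. In the reactant form Co5-H5 is 1.46 Å, at the transition state 1.48 Å, in the product form 1.77 Å. C2-H5 runs from 1.65 Å at the saddle point to 1.16 Å in the product form. The receiving carbon keeps its contact with the metal: Co5-C2 goes from 2.05 Å through 2.07 Å at the saddle point to 2.22 Å. We turn to the former alkene. In the reactant form C4-C2 is 1.40 Å, at the saddle point 1.42 Å, in the product form 1.50 Å, and at the transition state Co5-C4 is 2.02 Å, in the product form 1.95 Å. We sketch the moving core last: the angle C4-Co5-H5 measures 83° in the transition state, and at the transition state the angle Co5-H5-C2 comes to 83°.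

Now we write down the energies. Gas-phase electronic energy is meant, counted from the first minimum. We reach a saddle point 13.0 kcal/mol above the start. A single initial conformer stands behind the barrier. The end lies at -0.2 kcal/mol against the start, which counts as level. We add a last note to the board: zero-point energy is left out of the electronic energies, and a hydrogen moves in this step.

The calculation did not choose which carbon ends on cobalt; the drawing set it.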